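Notes to self on this Cope step. Start from the drawing of `C/[CH:3]=[CH:7]/[CH2:1][CH2:5]/[CH:2]=[CH:8]/c1ccco1`. C3 carries a methyl group, C8 carries the furyl ring, and C1 and C5 are the two methylene carbons in the middle of the chain. The alkene C2-C8 sits directly next to the furan; the alkene C3-C7 has only alkyl neighbours. To reach `C[C@@H:3]([CH:7]=[CH2:1])[C@@H:8](c1ccco1)[CH:2]=[CH2:5]`, C3-C8 forms and C1-C5 breaks. C7-C1 rises to a double bond and C5-C2 rises to a double bond, while C3-C7 drops to a single bond and C2-C8 drops to a single bond. The reacting atoms make a ring of six at the transition state, a chair. In the product the methyl and furyl groups stand on saturated carbons and each alkene ends in a methylene group.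

What would one say with no numbers at hand? The forecaster reasoned that the reactant gives up the conjugation of its alkene with the furan. It reasoned also that trading internal alkenes for terminal ones should cost energy, so the product was expected to lie above the reactant. For the barrier, the forecaster thought of the unsubstituted hexadiene chair as the reference. The furyl group on a bond-forming end might ease things slightly, but the forecaster argued that the lost conjugation and the unfavourable reaction energy should push the saddle point up. It concluded that the barrier should land somewhat above the reference.

Convention before any number: energies are given in electronic energy at ωB97M-V/def2-TZVP//B3LYP-D3(BJ)/def2-SVP in the gas phase, unless something else is named, and a barrier is counted from the reactant at its lowest located minimum. For the saddle point the calculation gives a barrier in electronic energy above the reactant at its lowest located minimum at ωB97M-V/def2-TZVP//B3LYP-D3(BJ)/def2-SVP in the gas phase that comes to 40.1 kcal/mol. The blind forecast of 37.0 kcal/mol for the barrier in electronic energy above the reactant at its lowest located minimum at ωB97M-V/def2-TZVP//B3LYP-D3(BJ)/def2-SVP in the gas phase lies 3.1 kcal/mol under the calculated value. On the product side: the blind forecast of 8.0 kcal/mol for the reaction energy in electronic energy between the separate, relaxed molecules of the two sides at ωB97M-V/def2-TZVP//B3LYP-D3(BJ)/def2-SVP in the gas phase lies 2.2 kcal/mol over the calculated value.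

Now the kinds of energy, one at a time. Zero-point energy comes in as follows: going from electronic energy to electronic energy with zero-point energy at B3LYP-D3(BJ)/def2-SVP in the gas phase lowers the barrier, counted from the reactant at its lowest located minimum, by 1.3 kcal/mol. For the thermal part, going from electronic energy to enthalpy at B3LYP-D3(BJ)/def2-SVP in the gas phase lowers the barrier, counted from the reactant at its lowest located minimum, by 1.8 kcal/mol. With harmonic frequencies throughout, going from electronic energy to free energy (harmonic, 1 atm) at B3LYP-D3(BJ)/def2-SVP in the gas phase moves the barrier, counted from the reactant at its lowest located minimum, by 0.8 kcal/mol, which counts as about the same. Treating the low modes differently leads to a barrier in free energy (low modes after Grimme, 1 atm) above the reactant at its lowest located minimum at ωB97M-V/def2-TZVP//B3LYP-D3(BJ)/def2-SVP in the gas phase that comes to 40.1 kcal/mol. Reminder: the standard state of a free energy for dissolved species is a concentration of one mole per litre, where the gas convention uses a pressure of one atmosphere. With that standard state I find a barrier in free energy (low modes after Grimme, 1 M) above the reactant at its lowest located minimum at ωB97M-V/def2-TZVP//B3LYP-D3(BJ)/def2-SVP in the gas phase that comes to 40.1 kcal/mol.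

Next the level, same geometries: on the geometries optimised at B3LYP-D3(BJ)/def2-SVP, the saddle point's and those of the minima on both sides, the barrier in electronic energy above the reactant at its lowest located minimum in the gas phase comes to 34.3 kcal/mol at B3LYP-D3(BJ)/def2-SVP, 38.5 kcal/mol at M06-2X/def2-TZVP, 41.2 kcal/mol at ωB97X-D/def2-TZVP and 40.1 kcal/mol at ωB97M-V/def2-TZVP. Against the geometry's own level, in electronic energy in the gas phase, the change from B3LYP-D3(BJ)/def2-SVP to M06-2X/def2-TZVP//B3LYP-D3(BJ)/def2-SVP raises the barrier, counted from the reactant at its lowest located minimum, by 4.2 kcal/mol. Likewise, in electronic energy in the gas phase, the change from B3LYP-D3(BJ)/def2-SVP to ωB97X-D/def2-TZVP//B3LYP-D3(BJ)/def2-SVP raises the barrier, counted from the reactant at its lowest located minimum, by 6.9 kcal/mol.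

Solvent models close the notes. In the polar medium, going from the gas phase to the SMD (solvation model based on density) continuum model of acetonitrile at B3LYP-D3(BJ)/def2-SVP, in electronic energy, raises the barrier, counted from the reactant at its lowest located minimum, by 1.2 kcal/mol. For the aromatic one, going from the gas phase to the SMD (solvation model based on density) continuum model of toluene at B3LYP-D3(BJ)/def2-SVP, in electronic energy, raises the barrier, counted from the reactant at its lowest located minimum, by 1.4 kcal/mol.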